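What can a drawing be held to? Who is bonded to whom. Start there: `C=[CH:1]C[CH:2]=[O:6].N[NH2:8]>>C=[CH:1]C[CH:2]([OH:6])[NH:8]N`. C2 is the aldehyde carbon: it carries O6 through a double bond, and a methylene group links it to C1. C1 is the inner carbon of the terminal vinyl group, and it carries H1. On the other partner N8 carries H8, and its neighbour is the second nitrogen, an amino group that keeps its place on N8 across the arrow.

Compare the two sides of the arrow atom by atom. On the right, C2 carries N8 and O6 carries the former H1, which stood on C1. C1 still carries one hydrogen, but it is the former H8, which stood on N8. That makes three bonds that form, C1-H8, C2-N8 and O6-H1, and two that break, N8-H8 and C1-H1, while C2-O6 drops to a single bond. The double bond of the vinyl group stands on both sides.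

The arrow leaves the rest open. Where on the path does the transition state lie? How high is it? Do these bonds change together or one after the other? Each answer has to come from a calculation, and each number needs its terms stated. Energies are given in electronic energy at B3LYP-D3(BJ)/def2-SVP in the gas phase, unless something else is named, and a barrier is counted from the complex of the two partners. The bond orders are of Wiberg's kind, in the IAO basis and the charges are IAO charges.

Where do the atoms stand near the start of the stretch? The distances to watch are C2-N8, C1-H8 and O6-H1, beside the two bonds that break, N8-H8 and C1-H1. In the calculation, at 2% of the stretch of the path in which the bonds change the electronic energy at B3LYP-D3(BJ)/def2-SVP in the gas phase is 6.0 kcal/mol above the complex of the two partners, with C1-H8 at 2.48 Å (bond order 0.01), C2-N8 at 2.06 Å (0.29), O6-H1 at 2.27 Å (0.01), N8-H8 at 1.02 Å (0.90), C1-H1 at 1.09 Å (0.92).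

Now the top of the climb has to be located and its height stated. The transition state comes at 66% of the stretch of the path in which the bonds change, and judged by how far the bond changes have come, the transition state is central. Its height comes out as a barrier of 55.1 kcal/mol in electronic energy above the complex of the two partners at B3LYP-D3(BJ)/def2-SVP in the gas phase. A careful reader asks for a second level beside it, and the calculation supplies a barrier of 56.2 kcal/mol in electronic energy above the complex of the two partners at ωB97M-V/def2-TZVP//B3LYP-D3(BJ)/def2-SVP in the gas phase.

Which bonds have moved at that saddle point? Compare the two hydrogens in transit, H1 and H8. At the transition state, C1-H8 is less advanced than C1-H1, and at the transition state, O6-H1 is further along than N8-H8.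

The bonds to watch next are N8-H8 and C1-H8, with O6-H1 and C1-H1 for comparison. Next on the path, at 74% of the stretch of the path in which the bonds change the electronic energy at B3LYP-D3(BJ)/def2-SVP in the gas phase is 54.3 kcal/mol above the complex of the two partners, with C1-H8 at 1.77 Å (bond order 0.23), C2-N8 at 1.55 Å (0.83), O6-H1 at 1.05 Å (0.65), N8-H8 at 1.13 Å (0.64), C1-H1 at 1.80 Å (0.20). The point at 74% of that stretch is not the path's end: its energy stands 63.7 kcal/mol above the minimum at the product end of the path. The calculation gives a reaction energy of -9.4 kcal/mol in electronic energy between the minima at the two ends of the path at B3LYP-D3(BJ)/def2-SVP in the gas phase.

Do the bonds change together or one after the other? The path has a single stage. Begin with the new bond at the aldehyde carbon: C2-N8 is half changed at 33% of the stretch of the path in which the bonds change. Then the two bonds on H1: along the path C1-H1 and O6-H1 change together, and along the path C2-N8 changes before C1-H1. Then the two bonds on H8: along the path N8-H8 and C1-H8 change together, and along the path C1-H1 changes before C1-H8.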